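The bonds we have to deal with in `N#C[C:6]1=[C:5](c2cccc(Cl)c2)[O:1][C:7](=[O:10])[C:8]1=[O:9]>>N#C[C:6]([C:5](c1cccc(Cl)c1)=[O:1])=[C:8]=[O:9].[C-:7]#[O+:10]` are O1-C7 and C7-C8: both break, and the drawing shows none that forms. The step drawn here, read from left to right, is a loss of carbon monoxide from a furan-2,3-dione to an alpha-oxoketene.

Let us read the left side slowly. The ring containing O1 has five members: O1, C5, C6, C8 and C7. C7 is bonded to O1, C8 and O10 and to nothing else. C8 carries O9, C6 carries the cyano group, and C5 carries the chlorophenyl group. Cutting O1-C7 and C7-C8 lifts C7 out of the ring with O10 on it, and that pair leaves as `[C-]#[O+]`. What stays on the board is the open chain `N#C[C:6](=[C:8]=[O:9])[C:5](=[O:1])c1cccc(Cl)c1`. In that drawing O1-C5 rises to a double bond, C6-C5 drops to a single bond and C8-C6 rises to a double bond, while in the carbon monoxide C7-O10 rises to a triple bond. One molecule has become two.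

Now our questions. How high is the saddle point on the way to that pair of molecules? What does each level say about the energy between the two sides? And how far does each level lie from the number at the level of the geometry?

The saddle point and the minima on both sides are optimised at B3LYP-D3(BJ)/def2-SVP, and every other level we write down is a single point on those geometries. Here the level is B3LYP-D3(BJ)/def2-SVP in the gas phase, energies are told in electronic energy and a barrier is measured from the reactant at its lowest located minimum, save where something else is named.

We take the barrier to begin with. Keeping the structures of the saddle point and of the minima on both sides as B3LYP-D3(BJ)/def2-SVP gave them, the barrier in electronic energy above the reactant at its lowest located minimum in the gas phase is 32.1 kcal/mol at B3LYP-D3(BJ)/def2-SVP, 31.0 kcal/mol at B3LYP/6-31G(d), 30.1 kcal/mol at M06-2X/def2-TZVP, 35.9 kcal/mol at PBE0-D3(BJ)/def2-TZVP, 28.8 kcal/mol at ωB97M-V/def2-TZVP and 30.5 kcal/mol at ωB97X-D/6-311+G(d,p).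

Now a second column on the board, for the separate molecules of the two sides. The calculation starts it with a reaction energy of 26.4 kcal/mol between the separate, relaxed molecules of the two sides, in electronic energy at B3LYP-D3(BJ)/def2-SVP in the gas phase. Beside that entry we write a reaction energy of 22.9 kcal/mol between the separate, relaxed molecules of the two sides, in electronic energy at B3LYP/6-31G(d)//B3LYP-D3(BJ)/def2-SVP in the gas phase. The next line carries a reaction energy of 17.5 kcal/mol between the separate, relaxed molecules of the two sides, in electronic energy at M06-2X/def2-TZVP//B3LYP-D3(BJ)/def2-SVP in the gas phase. Below it stands a reaction energy of 28.7 kcal/mol between the separate, relaxed molecules of the two sides, in electronic energy at PBE0-D3(BJ)/def2-TZVP//B3LYP-D3(BJ)/def2-SVP in the gas phase. Then comes a reaction energy of 16.7 kcal/mol between the separate, relaxed molecules of the two sides, in electronic energy at ωB97M-V/def2-TZVP//B3LYP-D3(BJ)/def2-SVP in the gas phase. The column closes with a reaction energy of 18.6 kcal/mol between the separate, relaxed molecules of the two sides, in electronic energy at ωB97X-D/6-311+G(d,p)//B3LYP-D3(BJ)/def2-SVP in the gas phase.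

We return to the barriers and take the levels in the same order, each against the reference. On the opening line, with B3LYP-D3(BJ)/def2-SVP as the reference, B3LYP/6-31G(d)//B3LYP-D3(BJ)/def2-SVP gives a barrier, counted from the reactant at its lowest located minimum, that is 1.1 kcal/mol lower, in electronic energy in the gas phase. On the second line, with B3LYP-D3(BJ)/def2-SVP as the reference, M06-2X/def2-TZVP//B3LYP-D3(BJ)/def2-SVP gives a barrier, counted from the reactant at its lowest located minimum, that is 2.0 kcal/mol lower, in electronic energy in the gas phase. On the third line, with B3LYP-D3(BJ)/def2-SVP as the reference, PBE0-D3(BJ)/def2-TZVP//B3LYP-D3(BJ)/def2-SVP gives a barrier, counted from the reactant at its lowest located minimum, that is 3.8 kcal/mol higher, in electronic energy in the gas phase. On the fourth line, with B3LYP-D3(BJ)/def2-SVP as the reference, ωB97M-V/def2-TZVP//B3LYP-D3(BJ)/def2-SVP gives a barrier, counted from the reactant at its lowest located minimum, that is 3.3 kcal/mol lower, in electronic energy in the gas phase. On the closing line, with B3LYP-D3(BJ)/def2-SVP as the reference, ωB97X-D/6-311+G(d,p)//B3LYP-D3(BJ)/def2-SVP gives a barrier, counted from the reactant at its lowest located minimum, that is 1.6 kcal/mol lower, in electronic energy in the gas phase.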